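`O=[N+]([O-])c1cccc(C[C:6]#[CH:4])c1.Cl[B:1](Cl)[Cl:8]`

Three bonds are at issue in this step: C6-B1 and C4-Cl8 have to form, and B1-Cl8 has to break. The reaction as drawn is `O=[N+]([O-])c1cccc(C[C:6]#[CH:4])c1.Cl[B:1](Cl)[Cl:8]>>O=[N+]([O-])c1cccc(C/[C:6](=[CH:4]/[Cl:8])[B:1](Cl)Cl)c1`. The step drawn here, read from left to right, is a haloboration of an alkyne, boron and the halogen adding to one side over four centres.

The organic partner carries its triple bond at the end of a side chain. C4 is the terminal alkyne carbon and bears the one hydrogen, while C6 is the inner alkyne carbon and is tied through a methylene group to a benzene ring. That ring holds a nitro group in the meta position to the side chain, and the drawing leaves this group untouched. The other partner has B1 at its centre with three chlorine atoms around it, and Cl8 is one of the three. On the product side C6 and C4 are joined by a double bond, C6 holds B1, which keeps two chlorine atoms, and C4 holds Cl8 and its hydrogen. Each alkyne carbon receives one new partner, and B1 gives up one.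

The drawing leaves open how high the path climbs, where along it the highest point lies, and in what sequence the bonds change. The setting, unless another is named: electronic energy, B3LYP-D3(BJ)/def2-SVP, the gas phase, with a barrier measured from the complex of the two partners. Bond orders are Wiberg bond orders in the IAO basis and charges are IAO charges.

Where does the transition state lie? The transition state is reached at 33% of the stretch of the path in which the bonds change. How high does it stand? The calculation gives a barrier of 21.6 kcal/mol at B3LYP-D3(BJ)/def2-SVP in the gas phase, in electronic energy, above the complex of the two partners. Beside it stands a barrier of 24.1 kcal/mol at ωB97M-V/def2-TZVP//B3LYP-D3(BJ)/def2-SVP in the gas phase, in electronic energy, above the complex of the two partners.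

How far have the bonds changed at that point? At the transition state the three forming and breaking bonds stand, on average, at 40% of their change in bond order; under 40% counts as early and over 60% as late, so it is central; the per cent of the stretch measures something else, the place on the way. And how does C6-B1 stand there against the two bonds at Cl8? C6-B1 is further along than C4-Cl8 at the transition state, and C6-B1 is further along than B1-Cl8 at the transition state.

Do the three bonds change together or one after the other? Along the path C6-B1 changes before C4-Cl8, and along the path B1-Cl8 lags behind C6-B1. Along the path C4-Cl8 and B1-Cl8 change together. The path has a single stage.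

The atom to follow now is Cl8, bonded to B1 in the reactant and to C4 in the product, with C6-B1 read alongside. Once 50% of the stretch of the path in which the bonds change lies behind, the electronic energy at B3LYP-D3(BJ)/def2-SVP in the gas phase has come to 14.8 kcal/mol above the complex of the two partners; C6-B1 measures 1.59 Å (bond order 0.85), C4-Cl8 measures 2.08 Å (0.72), B1-Cl8 measures 2.10 Å (0.56).

The bond to read again is B1-Cl8, which has to break. Once 99% of that stretch lies behind, the energy has come to -9.4 kcal/mol; C6-B1 measures 1.56 Å (bond order 0.95), C4-Cl8 measures 1.76 Å (1.02), B1-Cl8 measures 2.83 Å (0.07).

From the point at 99% of that stretch the energy has 3.4 kcal/mol yet to fall to the minimum at the product end of the path. The calculation assigns the step a -12.8 kcal/mol reaction energy at B3LYP-D3(BJ)/def2-SVP in the gas phase, in electronic energy, between the minima at the two ends of the path.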